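"Which number is the barrier of this step?" Several numbers are correct for one saddle point, so let us take them slowly, beginning with the molecules. Here is the step as drawn: `COC(=O)[c:2]1c(=O)o[cH:3][cH:1][cH:4]1.c1csc([CH:5]=[CH2:7])n1>>COC(=O)[C@@:2]12C(=O)O[C@@H:3]([CH:1]=[CH:4]1)[CH2:7][C@H:5]2c1nccs1`. C2 carries the ester group and is bonded to the ring carbonyl carbon. C3 is bonded to the ring oxygen. On the other partner, C5 carries the thiazole ring and C7 is the methylene end of the vinyl group.

As drawn, from left to right, this step is a Diels-Alder reaction of a 2-pyrone with an alkene.

Two bonds form, C2-C5 and C3-C7. C5-C7, C2-C4 and C1-C3 drop to single bonds and C4-C1 rises to a double bond.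

What might one guess from the drawing alone? The forecaster reasoned that the ring had limited delocalization to give up. It reasoned that the ester on C2 should lower the acceptor level of the ring. It expected the thiazole conjugation to raise the donor level of the vinyl group. The forecaster concluded that these effects should ease the climb. It expected the weak activation of the alkene to work against that. For the overall step, the forecaster reasoned that turning two pi bonds into two new single bonds should release energy, and it thought that the lost cyclic conjugation and the bridged product should give part of that back.

Now the calculation. For the numbers, energies are given in electronic energy at ωB97M-V/def2-TZVP//B3LYP-D3(BJ)/def2-SVP in the gas phase, unless something else is named, and a barrier is counted from the separated molecules. On that convention the step has a barrier of 14.7 kcal/mol in electronic energy above the separated molecules at ωB97M-V/def2-TZVP//B3LYP-D3(BJ)/def2-SVP in the gas phase. The blind forecast of 22.0 kcal/mol for the barrier in electronic energy above the separated molecules at ωB97M-V/def2-TZVP//B3LYP-D3(BJ)/def2-SVP in the gas phase came out 7.3 kcal/mol too high.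

Now let us change the kind of energy, one term at a time. With zero-point energy included, the saddle point carries a barrier of 16.1 kcal/mol in electronic energy with zero-point energy above the separated molecules at ωB97M-V/def2-TZVP//B3LYP-D3(BJ)/def2-SVP in the gas phase. The enthalpy of activation is the enthalpy of the transition state minus that of the reactants, with zero-point and thermal vibrational energy included. The step then shows a barrier of 15.5 kcal/mol in enthalpy above the separated molecules at ωB97M-V/def2-TZVP//B3LYP-D3(BJ)/def2-SVP in the gas phase. Next comes a barrier of 30.7 kcal/mol in free energy (harmonic, 1 atm) above the separated molecules at ωB97M-V/def2-TZVP//B3LYP-D3(BJ)/def2-SVP in the gas phase. The treatment of the low modes gives a barrier of 31.1 kcal/mol in free energy (low modes after Grimme, 1 atm) above the separated molecules at ωB97M-V/def2-TZVP//B3LYP-D3(BJ)/def2-SVP in the gas phase. A change of standard state gives a barrier of 28.8 kcal/mol in free energy (harmonic, 1 M) above the separated molecules at ωB97M-V/def2-TZVP//B3LYP-D3(BJ)/def2-SVP in the gas phase. Both choices at once give a barrier of 29.2 kcal/mol in free energy (low modes after Grimme, 1 M) above the separated molecules at ωB97M-V/def2-TZVP//B3LYP-D3(BJ)/def2-SVP in the gas phase.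

Where does the count start? The two partners also sit together as a complex at the reactant end of the path, and that minimum is a starting point of its own. From there the calculation finds a barrier of 23.2 kcal/mol in electronic energy above the complex of the two partners at ωB97M-V/def2-TZVP//B3LYP-D3(BJ)/def2-SVP in the gas phase. The same minimum also yields a barrier of 27.1 kcal/mol in free energy (harmonic, 1 M) above the complex of the two partners at ωB97M-V/def2-TZVP//B3LYP-D3(BJ)/def2-SVP in the gas phase. Counted from the complex of the two partners the barrier in electronic energy at B3LYP-D3(BJ)/def2-SVP in the gas phase is 11.4 kcal/mol higher than counted from the separated molecules. Keep basis-set superposition in mind: with a double-zeta basis, partners that sit close use each other's basis functions, so the complex and the saddle point both come out a few kcal/mol too low relative to the separated molecules.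

Where does the step lead? The path has a reaction energy in electronic energy between the minima at the two ends of the path at B3LYP-D3(BJ)/def2-SVP in the gas phase that comes to -13.2 kcal/mol. It also has a reaction energy in electronic energy between the minima at the two ends of the path at ωB97M-V/def2-TZVP//B3LYP-D3(BJ)/def2-SVP in the gas phase that comes to -21.7 kcal/mol. The step has a reaction energy in electronic energy between the separate, relaxed molecules of the two sides at ωB97M-V/def2-TZVP//B3LYP-D3(BJ)/def2-SVP in the gas phase that comes to -31.6 kcal/mol. The blind forecast of -22.0 kcal/mol for the reaction energy in electronic energy between the separate, relaxed molecules of the two sides at ωB97M-V/def2-TZVP//B3LYP-D3(BJ)/def2-SVP in the gas phase came out 9.6 kcal/mol too high.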